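`O=c1o[cH:3][cH:9][cH:7][cH:2]1.CS(=O)(=O)[C:1](C)=[CH2:4]`

Which bonds form and which bonds change order between the two sides of this step? The alkene carries a methylsulfonyl group and a methyl group on C1, and C4 is its methylene end, while the pyrone has its ring oxygen on C3 and its carbonyl carbon on C2, and each of these ring carbons bears a hydrogen: `O=c1o[cH:3][cH:9][cH:7][cH:2]1.CS(=O)(=O)[C:1](C)=[CH2:4]>>CS(=O)(=O)[C@@:1]1(C)[C@@H:3]2OC(=O)[C@@H:2]([CH:7]=[CH:9]2)[CH2:4]1`. As drawn, from left to right, this step is a Diels-Alder reaction of a 2-pyrone with an alkene.

On the left stand two molecules. The pyrone is a six-membered ring of five carbons and one oxygen, with a carbonyl group beside the ring oxygen. Its other four ring carbons form the chain C2, C7, C9, C3, written with double bonds at C2-C7 and C9-C3. The second molecule has its double bond at C4-C1. Two bonds form: C2-C4 joins the methylene end of the alkene to the ring carbon beside the carbonyl carbon, and C3-C1 joins the substituted end to the ring carbon bearing the oxygen. C4-C1 drops to a single bond, as do C2-C7 and C9-C3, and C7-C9 rises to a double bond. On the right stands one molecule, a bridged bicycle with C2 and C3 as bridgeheads. Three bridges of two atoms each link them: C7-C9, the lactone unit of ring oxygen and carbonyl carbon, and C4-C1. C1 is a quaternary carbon in this product.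

Throughout this class two molecules become one; each reaction energy is the difference between the separate, relaxed molecules of the two sides: what the product side has, less what the reactant side has; the level is B3LYP-D3(BJ)/def2-SVP in the gas phase, for geometries and harmonic frequencies too; free energies are for ideal gases at 298.15 K, each species at 1 atm. In electronic energy the reaction energy is -27.9 kcal/mol, in free energy -8.7 kcal/mol: this step's correction comes to +19.2 kcal/mol. The entropy term alone comes to +15.8 kcal/mol: the product is one molecule where two moved and turned freely, and that motion is now vibration; the rest of the correction, +3.4 kcal/mol, is zero-point energy and thermal enthalpy. Leaving the class aside and counting all 22,021 computed steps in which two molecules become one, none larger than 28 non-hydrogen atoms, +18.1 kcal/mol is the median correction, and from +16.1 kcal/mol to +19.7 kcal/mol lie four in five; for a similar step of a class not counted here: add 18.1 kcal/mol to its electronic reaction energy; margin 2.0 kcal/mol. That margin comes from the classes counted, most of them cycloadditions, and does not hold for every class: many steps that join two molecules add only about 15 kcal/mol. For the 317 steps counted in this class alone the correction has a median of +18.8 kcal/mol and spans +18.1 kcal/mol to +19.5 kcal/mol in four cases of five; this step lies inside that range. The class's rule gives a further step's reaction energy in free energy as its electronic reaction energy plus 18.8 kcal/mol, give or take 0.7 kcal/mol (how far that range reaches from its median); it is the correction's spread that the margin measures: how accurate the reaction energy is at this level is another matter. Worked on this step, the rule by the count of molecules gives -9.8 kcal/mol; computed: -8.7 kcal/mol; 1.1 kcal/mol apart, inside the count's margin of 2.0 kcal/mol. The class's rule, worked likewise: -27.9 kcal/mol plus 18.8 kcal/mol gives -9.1 kcal/mol, 0.4 kcal/mol from the computed -8.7 kcal/mol, inside the class's margin of 0.7 kcal/mol; here the class's rule comes nearer.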